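What stands on the reacting atoms, before any energy is asked for? In `Br[c:3]1o[cH:6][cH:1][cH:2]1` the ring carbon C3 bears bromine and is joined to the ring oxygen, while C6, on the other side of that oxygen, bears only hydrogen. In `C/[CH:9]=[CH:4]\C#N` the cyano group stands on C4 and the methyl group on C9. C3-C4 forms and C6-C9 forms, which gives `C[C@H:9]1[C@@H:6]2O[C@@:3](Br)([CH:2]=[CH:1]2)[C@H:4]1C#N`. The reacting atoms make a ring of six at the transition state, and its shape is endo.

How high would one place the climb from the drawings alone? The forecaster reasoned that the furan ring must give up part of its cyclic stabilisation as the bonds form. It reasoned that one cyano group should help only moderately, and that the methyl group on C9 would weaken this help. The forecaster thought that bromine would make the ring a poorer partner. For the reaction energy it expected the gain from two new single bonds to be partly consumed by the loss of the ring's stabilisation.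

A barrier needs a convention before it has a value: the level is ωB97M-V/def2-TZVP//B3LYP-D3(BJ)/def2-SVP in the gas phase and the energies are given in electronic energy, unless something else is named; a barrier is counted from the separated molecules. Under that convention the saddle point shows a barrier of 20.5 kcal/mol in electronic energy above the separated molecules at ωB97M-V/def2-TZVP//B3LYP-D3(BJ)/def2-SVP in the gas phase. The blind forecast of 25.5 kcal/mol for the barrier in electronic energy above the separated molecules at ωB97M-V/def2-TZVP//B3LYP-D3(BJ)/def2-SVP in the gas phase was 5.0 kcal/mol too high. On the product side, the blind forecast of -10.0 kcal/mol for the reaction energy in electronic energy between the separate, relaxed molecules of the two sides at ωB97M-V/def2-TZVP//B3LYP-D3(BJ)/def2-SVP in the gas phase was 4.4 kcal/mol too high.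

What does the kind of energy do to this number? As for vibrations at rest, going from electronic energy to electronic energy with zero-point energy at B3LYP-D3(BJ)/def2-SVP in the gas phase raises the barrier, counted from the separated molecules, by 1.2 kcal/mol. One kind further, going from electronic energy to enthalpy at B3LYP-D3(BJ)/def2-SVP in the gas phase moves the barrier, counted from the separated molecules, by 0.6 kcal/mol, which counts as about the same. With the harmonic free energy the same saddle point has a barrier of 35.2 kcal/mol in free energy (harmonic, 1 atm) above the separated molecules at ωB97M-V/def2-TZVP//B3LYP-D3(BJ)/def2-SVP in the gas phase. Soft vibrations can be handled differently: after Grimme, each vibration's entropy is placed between that of a harmonic oscillator and that of a free rotor, nearer the rotor the softer the vibration, while zero-point energy and enthalpy stay harmonic. Treated that way, the result is a barrier of 35.6 kcal/mol in free energy (low modes after Grimme, 1 atm) above the separated molecules at ωB97M-V/def2-TZVP//B3LYP-D3(BJ)/def2-SVP in the gas phase. Changing the standard state as well yields a barrier of 33.7 kcal/mol in free energy (low modes after Grimme, 1 M) above the separated molecules at ωB97M-V/def2-TZVP//B3LYP-D3(BJ)/def2-SVP in the gas phase.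

From where is the count taken? The two partners can also form a complex, and from it the calculation finds a barrier of 25.3 kcal/mol in electronic energy above the complex of the two partners at ωB97M-V/def2-TZVP//B3LYP-D3(BJ)/def2-SVP in the gas phase. On the distance between the two zeros, counted from the complex of the two partners the barrier in electronic energy at B3LYP-D3(BJ)/def2-SVP in the gas phase is 6.3 kcal/mol higher than counted from the separated molecules. One caution: in a basis of this size each partner borrows the other's basis functions once the two are close, which lowers the complex and the transition state by a few kcal/mol against the separated molecules (basis-set superposition).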